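`C[C:9]#[N+:2][O-:1].CO[C:6]1=[CH:7]CCCC1=O`

Five atoms form the ring in which the bonds change at the transition state: C9, N2 and O1 of the nitrile oxide `C[C:9]#[N+:2][O-:1]`, and C6 and C7 of the cyclic enone `CO[C:6]1=[CH:7]CCCC1=O`. The three atoms of the nitrile oxide are joined in a chain, with a methyl group on C9 and the formal negative charge on O1. The partner is a six-membered ring. Its double bond joins C6 and C7; C6 carries the methoxy group and is bonded to the ketone carbon, and C7 carries one hydrogen. The two ends of the chain, C9 and O1, have to bond to the two ends of that double bond, and C6-C7 drops to a single bond and C9-N2 from a triple to a double bond in the same step. Two pairings exist. On path 1, C9-C6 and O1-C7 form: `C[C:9]#[N+:2][O-:1].CO[C:6]1=[CH:7]CCCC1=O>>CO[C@@:6]12C(=O)CCC[C@@H:7]1[O:1][N:2]=[C:9]2C`. C6 then holds the methoxy group, the ketone carbon and C9, and O1 ends up on C7. On path 2, C9-C7 and O1-C6 form: `C[C:9]#[N+:2][O-:1].CO[C:6]1=[CH:7]CCCC1=O>>CO[C@@:6]12C(=O)CCC[C@@H:7]1[C:9](C)=[N:2][O:1]2`. Here C6 bears two oxygens, O1 and the methoxy oxygen, and C7 carries C9. Both products hold a new five-membered ring of O1, N2, C9, C6 and C7, fused to the six-membered ring along C6-C7. The paths use the same atoms and differ in which end meets which. Three questions stand open. How far apart are the reacting atoms at each transition state? How high is each barrier? What separates the two transition states?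

For the progress of the bonds, the bond orders are of Wiberg's kind, in the IAO basis, at B3LYP-D3(BJ)/def2-SVP. The optimised structure of the first pairing has C9-C6 at 2.18 Å and O1-C7 at 2.15 Å at the transition state of path 1. Which new bond has come further there? At the transition state of path 1, O1-C7 and C9-C6 are about equally far along. The other pairing brings C9-C7 at 2.19 Å and O1-C6 at 2.57 Å at the transition state of path 2. Of these two new bonds, C9-C7 is further along than O1-C6 at the transition state of path 2.

With both geometries in hand, the next question is the height of the two barriers. The level is ωB97M-V/def2-TZVP//B3LYP-D3(BJ)/def2-SVP in the gas phase and the energies are given in electronic energy, unless something else is named; a barrier is counted from the separated molecules. From path 1 to path 2 the barrier in electronic energy above the separated molecules at ωB97M-V/def2-TZVP//B3LYP-D3(BJ)/def2-SVP in the gas phase goes down by 1.3 kcal/mol, from 12.5 kcal/mol to 11.2 kcal/mol. Path 2 is favoured over path 1, of the paths computed. For the method behind the optimised structures, the barrier in electronic energy above the separated molecules at B3LYP-D3(BJ)/def2-SVP in the gas phase on path 2, 4.6 kcal/mol, is lower than that on path 1, 8.4 kcal/mol. Beyond the saddle points lie the two products, and the reaction energy in electronic energy between the separate, relaxed molecules of the two sides at ωB97M-V/def2-TZVP//B3LYP-D3(BJ)/def2-SVP in the gas phase on path 2, -49.6 kcal/mol, is lower than that on path 1, -42.2 kcal/mol.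

Where do the two transition states stand on their paths? The transition state is early in both paths. How evenly do the two forming bonds move at each of them? The synchronicity at the transition state of path 2, 0.58, is smaller than that at the transition state of path 1, 0.98. And how far have those bonds come on average? The mean share of their change in bond order that the two forming bonds have made at the transition state of path 2, 21%, is smaller than that at the transition state of path 1, 32%. Does this share go along with the barrier here?

In this pair the lower barrier in electronic energy above the separated molecules at ωB97M-V/def2-TZVP//B3LYP-D3(BJ)/def2-SVP in the gas phase goes with the smaller mean share of their change in bond order that the two forming bonds have made at the transition state.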